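Begin with what you can read off the drawing: `C[c:8]1[cH:2][cH:6]c(=O)o[cH:7]1.CC(C)(C)[C:1]#[CH:5]>>CC(C)(C)[C:1]1=[CH:5][C@@H:6]2C(=O)O[C@H:7]1[C:8](C)=[CH:2]2`. On the ring, C8 carries the methyl group and C7, its neighbour, is bonded to the ring oxygen. C6 stands next to the carbonyl carbon, and C2 links C6 to C8. On the alkyne, C1 carries the tert-butyl group and C5 carries a hydrogen.

Which bonds must form? Two: C6-C5 and C7-C1. So the tert-butyl end of the alkyne joins the ring carbon beside the oxygen, and the hydrogen-bearing end joins the ring carbon beside the carbonyl group. Inside the ring, C2-C8 rises to a double bond, while C6-C2 and C8-C7 drop to single bonds. C1-C5, a triple bond in the alkyne, is a double bond in the product.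

The step drawn here, read from left to right, is a Diels-Alder reaction of a 2-pyrone with an alkyne.

The saddle point and the minima on both sides were optimised at B3LYP-D3(BJ)/def2-SVP, and every other level you meet here is a single point on those geometries. So ask two things. How high is the barrier, and how far does that number differ from level to level?

What follows is electronic energy at B3LYP-D3(BJ)/def2-SVP in the gas phase wherever nothing else is named, with each barrier counted from the separated molecules.

For this step the calculation finds a barrier of 19.7 kcal/mol in electronic energy above the separated molecules at B3LYP-D3(BJ)/def2-SVP in the gas phase. Beside it stands a -39.0 kcal/mol reaction energy in electronic energy between the separate, relaxed molecules of the two sides at B3LYP-D3(BJ)/def2-SVP in the gas phase.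

Now take B3LYP/def2-SVP, which has the same basis set. What do you get there? On those geometries you get a barrier of 30.8 kcal/mol in electronic energy above the separated molecules at B3LYP/def2-SVP//B3LYP-D3(BJ)/def2-SVP in the gas phase. The two sides of the reaction are separated by a -28.8 kcal/mol reaction energy in electronic energy between the separate, relaxed molecules of the two sides at B3LYP/def2-SVP//B3LYP-D3(BJ)/def2-SVP in the gas phase. Going from B3LYP-D3(BJ)/def2-SVP to B3LYP/def2-SVP//B3LYP-D3(BJ)/def2-SVP, in electronic energy in the gas phase, raises the barrier, counted from the separated molecules, by 11.1 kcal/mol.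

Next, change the basis set as well, and go through three levels one functional at a time. What does PBE0-D3(BJ)/def2-TZVP say? You find a barrier of 20.0 kcal/mol in electronic energy above the separated molecules at PBE0-D3(BJ)/def2-TZVP//B3LYP-D3(BJ)/def2-SVP in the gas phase, and for the whole step a -43.8 kcal/mol reaction energy in electronic energy between the separate, relaxed molecules of the two sides at PBE0-D3(BJ)/def2-TZVP//B3LYP-D3(BJ)/def2-SVP in the gas phase. Going from B3LYP-D3(BJ)/def2-SVP to PBE0-D3(BJ)/def2-TZVP//B3LYP-D3(BJ)/def2-SVP, in electronic energy in the gas phase, moves the barrier, counted from the separated molecules, by 0.3 kcal/mol, which counts as about the same.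

And ωB97M-V/def2-TZVP? Here the saddle point lies at a barrier of 23.7 kcal/mol in electronic energy above the separated molecules at ωB97M-V/def2-TZVP//B3LYP-D3(BJ)/def2-SVP in the gas phase, and the step has a -41.2 kcal/mol reaction energy in electronic energy between the separate, relaxed molecules of the two sides at ωB97M-V/def2-TZVP//B3LYP-D3(BJ)/def2-SVP in the gas phase. Going from B3LYP-D3(BJ)/def2-SVP to ωB97M-V/def2-TZVP//B3LYP-D3(BJ)/def2-SVP, in electronic energy in the gas phase, raises the barrier, counted from the separated molecules, by 4.0 kcal/mol.

That leaves ωB97X-D/def2-TZVP. On the same geometries you have a barrier of 26.1 kcal/mol in electronic energy above the separated molecules at ωB97X-D/def2-TZVP//B3LYP-D3(BJ)/def2-SVP in the gas phase, and for the step a -39.1 kcal/mol reaction energy in electronic energy between the separate, relaxed molecules of the two sides at ωB97X-D/def2-TZVP//B3LYP-D3(BJ)/def2-SVP in the gas phase. Going from B3LYP-D3(BJ)/def2-SVP to ωB97X-D/def2-TZVP//B3LYP-D3(BJ)/def2-SVP, in electronic energy in the gas phase, raises the barrier, counted from the separated molecules, by 6.4 kcal/mol.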